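When people quote "the barrier" for `C/[CH:5]=[CH:2]\[CH:7]=[O:4].C1C[CH:3]=[CH:8]O1>>C[C@@H:5]1[CH:2]=[CH:7][O:4][C@@H:8]2OCC[C@H:3]12`, which number do they mean?

Begin with the bonds. Two bonds form, C5-C3 and O4-C8. C5 is the carbon bearing the methyl group at the end of the chain, O4 is the aldehyde oxygen, and C3 and C8 are the two alkene carbons of the five-membered ring, with C8 the one joined to the ring oxygen. No bond has to break outright, yet the drawn bonds shift: C5-C2, C7-O4 and C3-C8 each drop to a single bond, and C2-C7 rises to a double bond. Trace the atoms round and a new six-membered ring appears, running through C5, C2, C7, O4, C8 and C3. It shares C3-C8 with the old ring, and C8 now carries two oxygens.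

The step drawn here, read from left to right, is a hetero-Diels-Alder reaction of a heterodiene with an alkene.

The saddle point we are discussing is the exo one, with the reacting atoms in a ring of six atoms. Now your question can be made sharper. How high does that saddle point stand? And if the structures stay fixed and the energies are evaluated by another method, how far does the number move?

A barrier is a difference between two energies, and each quoted value carries a choice of how those energies are obtained. One convention has to come before any number: unless something else is named, an energy here is an electronic energy at ωB97M-V/def2-TZVP on geometries from B3LYP-D3(BJ)/def2-SVP in the gas phase and a barrier is counted from the separated molecules. With that settled, the step has a 22.2 kcal/mol barrier in electronic energy above the separated molecules at ωB97M-V/def2-TZVP//B3LYP-D3(BJ)/def2-SVP in the gas phase.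

That is one correct answer, and the same saddle point carries others. Keep the structures as they are and change the method of evaluation: on the geometries optimised at B3LYP-D3(BJ)/def2-SVP, the saddle point's and those of the minima on both sides, the barrier in electronic energy above the separated molecules in the gas phase comes to 16.0 kcal/mol at B3LYP-D3(BJ)/def2-SVP, 19.3 kcal/mol at B3LYP-D3(BJ)/def2-TZVP, 20.2 kcal/mol at M06-2X/6-311+G(d,p) and 22.2 kcal/mol at ωB97M-V/def2-TZVP. Each of these values belongs to the same saddle point.

Now the shifts, taken one at a time. Going from B3LYP-D3(BJ)/def2-SVP to B3LYP-D3(BJ)/def2-TZVP//B3LYP-D3(BJ)/def2-SVP, in electronic energy in the gas phase, raises the barrier, counted from the separated molecules, by 3.3 kcal/mol. Likewise, going from B3LYP-D3(BJ)/def2-SVP to M06-2X/6-311+G(d,p)//B3LYP-D3(BJ)/def2-SVP, in electronic energy in the gas phase, raises the barrier, counted from the separated molecules, by 4.2 kcal/mol.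

Where does the step lead? Its product is `C[C@@H]1C=CO[C@@H]2OCC[C@@H]21`. The step has a reaction energy that comes to -20.8 kcal/mol in electronic energy between the minima at the two ends of the path at B3LYP-D3(BJ)/def2-SVP in the gas phase. It also has a reaction energy that comes to -24.8 kcal/mol in electronic energy between the minima at the two ends of the path at ωB97M-V/def2-TZVP//B3LYP-D3(BJ)/def2-SVP in the gas phase.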